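Start with what is drawn: `[CH2:6]=[CH:2][CH:8]=[CH2:4].COc1ccccc1[CH:5]=[O:3]>>COc1ccccc1[C@@H:5]1[CH2:6][CH:2]=[CH:8][CH2:4][O:3]1`. The diene `[CH2:6]=[CH:2][CH:8]=[CH2:4]` meets the aldehyde `COc1ccccc1[CH:5]=[O:3]`, whose carbonyl carbon C5 is attached to a benzene ring with a methoxy group ortho to it. Two bonds form, C6-C5 and C4-O3. The product `COc1ccccc1[C@@H]1CC=CCO1` has a new six-membered ring holding one oxygen. This is the hydrogen member.

The chloro member changes one thing. In `[CH2:4]=[CH:8]/[CH:2]=[CH:6]/Cl` a chlorine stands on C6 in place of a hydrogen. C6 is one of the atoms that takes on a new bond, and its partner is C5. In the product `COc1ccccc1[C@H:5]1[O:3][CH2:4][CH:8]=[CH:2][C@H:6]1Cl` the chlorine-bearing carbon is therefore bonded directly to the carbon that bears the aryl ring. The aldehyde is the same in both reactions, and C4 is a plain methylene end in both.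

The forecaster reasoned that chlorine would pull electron density out of the diene and out of C6 in particular. The forecaster argued that C6 would have to act as the nucleophilic end toward C5. It also expected the chlorine to get in the way beside the aryl-bearing C5 as that carbon-carbon bond forms. The forecaster thought the hydrogen would carry none of these penalties. It expected the chloro member to have the higher barrier, and it guessed at the size of the gap too.

Energies are given in electronic energy at ωB97M-V/def2-TZVP//B3LYP-D3(BJ)/def2-SVP in the gas phase and a barrier is counted from the separated molecules, unless something else is named. On the direction of the effect, the blind forecast that the hydrogen member would have the lower barrier holds: the barrier in electronic energy above the separated molecules at ωB97M-V/def2-TZVP//B3LYP-D3(BJ)/def2-SVP in the gas phase for the hydrogen member, 24.8 kcal/mol, is lower than that for the chloro member, 26.1 kcal/mol. The blind forecast of 2.5 kcal/mol for the gap by which the hydrogen member would lie below the other, both barriers taken in electronic energy above the separated molecules at ωB97M-V/def2-TZVP//B3LYP-D3(BJ)/def2-SVP in the gas phase, came out 1.2 kcal/mol too large, which counts as a hit. With the chlorine in place on C6, the barrier in electronic energy above the separated molecules at ωB97M-V/def2-TZVP//B3LYP-D3(BJ)/def2-SVP in the gas phase of the chloro member lies 1.3 kcal/mol above that of the hydrogen member.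

Now the transition states. The chlorine stands on C6, and the bond to look at is the one that carbon forms. C6-C5 at the transition state of the chloro member, 2.18 Å, is longer than that bond at the transition state of the hydrogen member, 2.09 Å. At the other end of the diene, C4-O3 at the transition state of the hydrogen member, 1.95 Å, is longer than that bond at the transition state of the chloro member, 1.85 Å. By bond order is meant the Wiberg bond order in the IAO basis, at B3LYP-D3(BJ)/def2-SVP. Measured that way, the mean share of their change in bond order that the two forming bonds have made at the transition state of the hydrogen member, 44%, and that at the transition state of the chloro member, 44%, are about the same. For the hydrogen member taken alone, C6-C5 and C4-O3 are about equally far along at the transition state of the hydrogen member.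

How evenly do the two bonds change across the pair? The synchronicity at the transition state of the chloro member, 0.89, is smaller than that at the transition state of the hydrogen member, 0.98. As for the place of the saddle point on the path, the transition state is central in both members. At the end of the step, the reaction energy in electronic energy between the separate, relaxed molecules of the two sides at ωB97M-V/def2-TZVP//B3LYP-D3(BJ)/def2-SVP in the gas phase for the hydrogen member, -24.9 kcal/mol, and that for the chloro member, -25.3 kcal/mol, are about the same. Read at the geometry's own level, the barrier in electronic energy above the separated molecules at B3LYP-D3(BJ)/def2-SVP in the gas phase for the hydrogen member, 20.0 kcal/mol, and that for the chloro member, 20.1 kcal/mol, are about the same.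

Does the C6-C5 distance at the transition state go along with the barrier in this pair?

In this pair the lower barrier in electronic energy above the separated molecules at ωB97M-V/def2-TZVP//B3LYP-D3(BJ)/def2-SVP in the gas phase goes with the shorter C6-C5 distance at the transition state.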